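We start from the reactant side as drawn: a straight chain of cumulated double bonds, capped by a methyl-bearing nitrogen at one end and by a carbon with one hydrogen and a methyl group at the other. The whole change is `C[N:4]=[C:6]=[C:1]=[C:5]=[CH:8]C>>C[N:4]1[C:6]2=[C:1]=[C:5]2[CH:8]1C`. On the product side the chain is folded into two fused rings, a three-membered carbon ring and a four-membered ring that holds the nitrogen. Two bonds form, C6-C5 and C8-N4, and nothing breaks.

The IAO charges on the labelled atoms, at B3LYP-D3(BJ)/def2-SVP, in e, each at the reactant end of the path, at the transition state and at the product end: C5 0.06, -0.12, -0.05; C8 -0.20, 0.10, 0.01; N4 -0.21, -0.33, -0.10; C6 0.18, 0.20, 0.00; C1 -0.19, -0.27, -0.22.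

N4 is the imine nitrogen at the chain's end, with its methyl group on one side and C6 on the other, and N4 is more negative at the transition state than at either end of the path: by 0.12 e than at the reactant end, by 0.23 e than at the product end. C5 is the cumulene carbon that sits between C1 and C8 in the drawing; on the way to the transition state C5 has become more negative by 0.18 e: the largest such shift among the labelled atoms. Its neighbour C8 is the terminal carbon that carries the hydrogen and the methyl group, and on the way to the transition state C8 has become more positive by 0.30 e: the largest such shift among the labelled atoms.

Bond by bond, the Wiberg order (IAO basis, at B3LYP-D3(BJ)/def2-SVP) at the reactant end of the path, the transition state, the product end: C6-C5 0.03, 0.88, 0.93; C8-N4 0.06, 0.46, 0.98; C8-C5 1.78, 1.11, 0.96; N4-C6 1.99, 1.44, 1.38; C6-C1 1.74, 1.32, 0.91.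

C6-C5 closes the three-membered ring across C1, while C8-N4 joins the two ends of the chain into the four-membered ring. In the calculation, among the bonds that form or break the one furthest along at the transition state is C6-C5, which forms, at 94% of its change in bond order; the one least far along is C8-N4, which forms, at 44%.

Reactant end of the path, transition state, product end: in that order, the sum of the Wiberg orders of the changing bonds that end at one atom: N4 (C8-N4 and N4-C6): 2.05, 1.90, 2.36, the transition state's the lowest of the three; C5 (C6-C5 and C8-C5): 1.81, 1.99, 1.89, the transition state's the highest of the three; C8 (C8-N4 and C8-C5): 1.84, 1.57, 1.94, the transition state's the lowest of the three.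

Where a labelled atom with two or more changing bonds is more negative at the transition state than at either end of the path, the sum of these bonds' orders is lowest at the transition state, by 0.10 or more against both ends, in 95 of every 100 such atoms in the steps computed for this set as this one was, neither lowest nor highest by that much in 5, and highest in 0; N4 belongs to the 95 with the lowest sum at the transition state.

For folding the linear chain of C8, C5, C1, C6 and N4 into the bicycle, the calculation gives a 94.4 kcal/mol barrier in electronic energy above the minimum at the reactant end of the path at ωB97M-V/def2-TZVP//B3LYP-D3(BJ)/def2-SVP in the gas phase.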